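Two dienes are set against one lactone. The methyl member pairs the diene `[CH2:9]=[CH:6]/[CH:3]=[CH:4]/C` with the lactone `O=C1[CH:2]=[CH:7]CO1`, and the acetoxy member pairs the diene `[CH2:9]=[CH:6]/[CH:3]=[CH:4]/OC(C)=O` with the same lactone. In both dienes the chain runs C4, C3, C6, C9, and C9 is an unsubstituted methylene end. In the lactone the double bond joins C2, which stands next to the ring carbonyl, to C7, which stands next to the ring methylene. The one change is the group on C4, and C4 is itself a reacting atom: the methyl carbon or the acetoxy oxygen is attached directly to a carbon that gains a bond. Two bonds form, C4-C2 and C9-C7. C6-C3 rises to a double bond, while C9-C6, C3-C4 and C7-C2 drop to single bonds.

The forecaster reasoned that the methyl group would act as a mild donor to the diene. An oxygen on C4 should raise the occupied frontier level of the diene more strongly through its lone pair. The forecaster thought that the ester carbonyl would pull part of that density away, and it expected the inductive pull of the group to offset part of the gain. The forecaster concluded that the acetoxy-bearing diene would have the lower barrier, and it guessed a figure for the gap to the methyl member.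

The level is ωB97M-V/def2-TZVP//B3LYP-D3(BJ)/def2-SVP in the gas phase and the energies are given in electronic energy, unless something else is named; a barrier is counted from the separated molecules. The blind forecast that the acetoxy member would have the lower barrier holds: the barrier in electronic energy above the separated molecules at ωB97M-V/def2-TZVP//B3LYP-D3(BJ)/def2-SVP in the gas phase for the methyl member, 19.1 kcal/mol, is higher than that for the acetoxy member, 15.3 kcal/mol. On the size of the gap, the blind forecast of 1.5 kcal/mol for the gap by which the acetoxy member would lie below the other, both barriers taken in electronic energy above the separated molecules at ωB97M-V/def2-TZVP//B3LYP-D3(BJ)/def2-SVP in the gas phase, came out 2.3 kcal/mol too small. From the methyl member to the acetoxy member, the barrier in electronic energy above the separated molecules at ωB97M-V/def2-TZVP//B3LYP-D3(BJ)/def2-SVP in the gas phase of the acetoxy member lies 3.8 kcal/mol below that of the methyl member.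

What does each transition state look like? In both members the reacting atoms form a ring of six atoms, and the shape is endo. The bond orders are of Wiberg's kind, in the IAO basis and the charges are IAO charges, at B3LYP-D3(BJ)/def2-SVP. The group stands on C4. The bond to ask about next is C4-C2, the one that C4 gains, and beside it C9-C7 at the unsubstituted end. Setting one bond against the other, at the transition state of the methyl member, C9-C7 is further along than C4-C2, and at the transition state of the acetoxy member, C4-C2 is less advanced than C9-C7. As for where the saddle point stands, the transition state is early in both members.

The atom that carries the change is C4 itself, and at that atom the charge on C4 at the transition state of the acetoxy member, 0.09 e, is more positive than that at the transition state of the methyl member, -0.07 e. For the remaining reacting atoms and the two forming bonds as a pair, the two members are about the same in the mean share of their change in bond order that the two forming bonds have made, the charge on C9, the charge on C7, the charge on C2 and the synchronicity, all at the transition state.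

At the end of the step, the reaction energy in electronic energy between the separate, relaxed molecules of the two sides at ωB97M-V/def2-TZVP//B3LYP-D3(BJ)/def2-SVP in the gas phase for the acetoxy member, -41.8 kcal/mol, is lower than that for the methyl member, -39.8 kcal/mol. Beside these stands a second pair of barriers: the barrier in electronic energy above the separated molecules at B3LYP-D3(BJ)/def2-SVP in the gas phase for the methyl member, 11.6 kcal/mol, is higher than that for the acetoxy member, 7.4 kcal/mol.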